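What do we really mean by "the barrier" of this cycloaddition, when one saddle point can be quoted as several numbers?

Good question; let's start with the drawing and leave the numbers for later. In the diazo compound `COC(=O)[C:3](C#N)=[N+:4]=[N-:5]`, C3 carries an ester group and a cyano group, and it is bonded to N4, which is bonded to N5. In `N#C[C:1]#[C:9]C#N`, C1 and C9 are joined by a triple bond, and each of them bears a cyano group. Two bonds must form, C3-C1 and N5-C9, while C3-N4 drops to a single bond and C1-C9 drops to a double bond. The product `COC(=O)[C@:3]1(C#N)[N:4]=[N:5][C:9](C#N)=[C:1]1C#N` has a five-membered ring of C3, N4, N5, C9 and C1.

Now for what one would expect from these structures. The forecaster reasoned that both molecules are poor in electrons because of their ester and cyano groups. It thought that neither would be a good donor, and it expected weak orbital interaction in both directions to raise the barrier. The forecaster judged that the small alkyne should still reach the saddle point at a low geometric cost. The forecaster argued that two pi bonds are traded for two sigma bonds in the reaction. It expected the high-energy pi bonds of the alkyne to make the step strongly exothermic, and it expected the lost stabilisation of the diazo unit to take back some of the gain.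

Before any number, we need to fix what a number means. Energies are given in electronic energy at ωB97M-V/def2-TZVP//B3LYP-D3(BJ)/def2-SVP in the gas phase, unless something else is named, and a barrier is counted from the separated molecules. With that agreed, the calculation assigns this step a barrier in electronic energy above the separated molecules at ωB97M-V/def2-TZVP//B3LYP-D3(BJ)/def2-SVP in the gas phase that comes to 20.3 kcal/mol. The blind forecast of 20.0 kcal/mol for the barrier in electronic energy above the separated molecules at ωB97M-V/def2-TZVP//B3LYP-D3(BJ)/def2-SVP in the gas phase came out 0.3 kcal/mol too low, which counts as a hit. For the product side, the calculation finds a -36.2 kcal/mol reaction energy in electronic energy between the separate, relaxed molecules of the two sides at ωB97M-V/def2-TZVP//B3LYP-D3(BJ)/def2-SVP in the gas phase. The blind forecast of -45.0 kcal/mol for the reaction energy in electronic energy between the separate, relaxed molecules of the two sides at ωB97M-V/def2-TZVP//B3LYP-D3(BJ)/def2-SVP in the gas phase came out 8.8 kcal/mol too low.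

Now keep the structures fixed and change only the method that supplies the energy: with the saddle point and the minima on both sides kept as optimised at B3LYP-D3(BJ)/def2-SVP, the barrier in electronic energy above the separated molecules in the gas phase comes to 17.3 kcal/mol at B3LYP-D3(BJ)/def2-SVP, 20.8 kcal/mol at M06-2X/6-311+G(d,p), 20.6 kcal/mol at ωB97X-D/def2-SVP, 23.6 kcal/mol at ωB97X-D/def2-TZVP and 20.3 kcal/mol at ωB97M-V/def2-TZVP. Each of these can also be read as a shift from the level of the geometries. Set against B3LYP-D3(BJ)/def2-SVP, M06-2X/6-311+G(d,p)//B3LYP-D3(BJ)/def2-SVP raises the barrier, counted from the separated molecules, by 3.5 kcal/mol, both in electronic energy in the gas phase. Next, set against B3LYP-D3(BJ)/def2-SVP, ωB97X-D/def2-SVP//B3LYP-D3(BJ)/def2-SVP raises the barrier, counted from the separated molecules, by 3.3 kcal/mol, both in electronic energy in the gas phase. And finally, set against B3LYP-D3(BJ)/def2-SVP, ωB97X-D/def2-TZVP//B3LYP-D3(BJ)/def2-SVP raises the barrier, counted from the separated molecules, by 6.3 kcal/mol, both in electronic energy in the gas phase.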